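Here is the step as drawn; read it with me: `COC(=O)c1ccc([C:6]2=[CH:4][CH2:1][S:5][CH:8]=[CH:7]2)cc1>>COC(=O)c1ccc(/[C:6]([CH:4]=[CH2:1])=[CH:7]/[CH:8]=[S:5])cc1`. What sits at the reacting atoms? C1 is a methylene carbon with two hydrogens, bonded to S5 and to C4. S5 carries no substituent of its own, and its other neighbour is C8. C6 bears the aryl group, a benzene ring with a methyl ester group at the position opposite C6. C4, C7 and C8 carry one hydrogen each.

As drawn, from left to right, this step is a six-electron ring opening of a 2H-thiopyran, in which the bond from sulfur to the saturated ring carbon breaks, to an open-chain thiocarbonyl compound with a cis middle double bond.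

What do you have on the left, then? A sulfur-containing ring, which you can trace from S5 through C1, C4, C6, C7 and C8 back to S5, with C4-C6 and C7-C8 drawn as its double bonds. And on the right? An open chain that runs S5, C8, C7, C6, C4, C1, with S5 at one end, C1 at the other and the aryl group on C6. S5 has C8 as its sole neighbour, and C1 is now a methylene end attached to C4.

Which bond is gone? S5-C1 breaks. Which bonds are new? You will find no pair of atoms joined on the right that was unjoined on the left, and the new features are double bonds. S5-C8 rises to a double bond, C1-C4 rises to a double bond, and C6-C7 rises to a double bond. Meanwhile C4-C6 drops to a single bond, and C7-C8 drops to a single bond.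

Reaction energies are differences between the reactant and the product, each at its lowest located minimum; the geometries come from B3LYP-D3(BJ)/def2-SVP and stay the same at both levels; all energies are electronic energies in the gas phase. The reaction energy of this step is 18.5 kcal/mol at M06-2X/def2-TZVP, 19.8 kcal/mol at ωB97M-V/def2-TZVP; the shift is +1.3 kcal/mol. Over 290 counted steps of this class, the shift has a median of +1.4 kcal/mol, eight of ten from +0.8 kcal/mol to +1.7 kcal/mol; this step is among those counted and lies inside that span. As to a further step of the class, add 1.4 kcal/mol to its reaction energy at M06-2X/def2-TZVP to estimate the one at ωB97M-V/def2-TZVP, give or take 0.6 kcal/mol, that span's farthest reach from its median; the margin is on the shift between the two levels alone, not on how accurate either level is. For this step the rule yields 18.5 kcal/mol plus 1.4 kcal/mol, that is 19.9 kcal/mol; at ωB97M-V/def2-TZVP the calculation gives 19.8 kcal/mol, 0.1 kcal/mol away, inside the margin.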